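`N#C/[CH:2]=[CH:5]\[CH2:6][N:1]=[N+:8]=[N-:3]>>N#C[C@H:2]([CH:5]=[CH2:6])[N:3]=[N+:8]=[N-:1]`

`CC(C)(C)/[CH:2]=[CH:5]\[CH2:6][N:1]=[N+:8]=[N-:3]>>CC(C)(C)[C@H:2]([CH:5]=[CH2:6])[N:3]=[N+:8]=[N-:1]`

Each of the two reactions drawn here, read from left to right, is a [3,3]-sigmatropic shift of an allylic azide (Winstein rearrangement).

One group is all that differs between the two structures: C2 carries a cyano group in the cyano member and a tert-butyl group in the tert-butyl member. The remaining atoms are drawn alike, and one description covers both. Each reactant is an allylic azide. The carbon chain runs C2, C5, C6, with the double bond between C2 and C5 and with C6 as a methylene carbon. The azide is attached to C6 through N1, and its three nitrogens run N1, N8, N3, with N8 in the middle and N3 at the free end. In the shift, N3-C2 forms and N1-C6 breaks, in the same step. Along the carbon chain, C5-C2 drops to a single bond and C6-C5 rises to a double bond. The varied group sits directly on a reacting atom: C2 is the carbon of the new bond to nitrogen. Each product is again an allylic azide, now attached through N3 at C2, with N1 as the free end of the azide. C2 there carries one hydrogen, the varied group, the azide and a vinyl group made of C5 and C6, and it is drawn as a stereocentre.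

Which barrier is the lower is said only for gaps over 1.0 kcal/mol; one set of geometries, from B3LYP-D3(BJ)/def2-SVP, serves both levels; for either member a barrier is the height above the reactant at its lowest located minimum; the kind of energy and the medium stay the same throughout: electronic energy, in the gas phase.

For the cyano member the barrier at B3LYP-D3(BJ)/def2-SVP is 29.4 kcal/mol, for the tert-butyl member it is 24.3 kcal/mol; between the two lies a gap of 5.1 kcal/mol, the tert-butyl member being the lower.

The cyano member comes to a barrier of 27.5 kcal/mol at B3LYP-D3(BJ)/def2-TZVP, the tert-butyl member to one of 22.3 kcal/mol; between the two lies a gap of 5.2 kcal/mol, the tert-butyl member being the lower.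

With the change of level the cyano member's barrier moves by -1.9 kcal/mol and the tert-butyl member's by -2.0 kcal/mol; taken as the tert-butyl member's barrier less the cyano member's, the gap is -5.1 kcal/mol at B3LYP-D3(BJ)/def2-SVP and -5.2 kcal/mol at B3LYP-D3(BJ)/def2-TZVP, a move of 0.1 kcal/mol.

Over 106 counted pairs, made of 82 reactions of this class, the median size of a barrier's move is 2.3 kcal/mol, that of a gap's move 0.4 kcal/mol; 0.9 kcal/mol or less is the move of eight gaps in ten; 92 of the pairs have a gap that is called at B3LYP-D3(BJ)/def2-SVP: at B3LYP-D3(BJ)/def2-TZVP the order is kept in 86 of these, turned round in none and too close to call in 6; this pair is among those counted.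

With a further pair of the class in view, the estimate of the gap at B3LYP-D3(BJ)/def2-TZVP is the gap at B3LYP-D3(BJ)/def2-SVP, to within 0.9 kcal/mol in eight cases of ten; the barriers themselves move at least twice as far: 2.3 kcal/mol in the median against 0.4 kcal/mol; the 0.9 kcal/mol comes from the spread of the gaps' moves and says nothing of the error of either level.

With 0.1 kcal/mol, the move of this pair's gap lies within the allowance of 0.9 kcal/mol; and the order stands: the lower barrier is the tert-butyl member's at B3LYP-D3(BJ)/def2-SVP and at B3LYP-D3(BJ)/def2-TZVP.

How often such an estimate holds was counted on some computed cases of the class; for further cases it may hold less often.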